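`C/[CH:5]=[N+:4](/C)[O-:8].O=C1OC[CH:2]=[CH:3]1>>C[C@H:5]1[N:4](C)[O:8][C@@H:2]2COC(=O)[C@H:3]12`

`CC(=O)/[CH:5]=[N+:4](/C)[O-:8].O=C1OC[CH:2]=[CH:3]1>>CC(=O)[C@H:5]1[N:4](C)[O:8][C@@H:2]2COC(=O)[C@H:3]12`

Taken from left to right as drawn, each of the two reactions is a 1,3-dipolar cycloaddition of a nitrone to an alkene.

The two reactions differ in a single group: the methyl member carries a methyl group on C5, and the acetyl member carries an acetyl group on that atom. On the left-hand side of each reaction stand two separate molecules. One is the nitrone, with a double bond C5-N4 and with O8 bonded to N4; N4 bears a formal positive charge and O8 a formal negative charge. The other is a five-membered lactone ring whose double bond joins C2 and C3. On the right-hand side stands one molecule with two rings. The new bonds are C5-C3 and O8-C2, and they close a five-membered ring of C5, N4, O8, C2 and C3, which shares C2-C3 with the lactone ring. No connection between atoms is gone: C5-N4 drops to a single bond, C3-C2 drops to a single bond, and the product has no formal charges on N4 and O8. The changed group is bonded directly to C5 on both sides, an atom whose bonds change: on the left-hand side C5 is the carbon of the double bond to N4, and on the right-hand side it is a ring carbon holding the new bond to C3.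

Reactants and products keep the structures optimised at B3LYP-D3(BJ)/def2-SVP, at whichever level their energy is computed; two reaction energies within 1.0 kcal/mol of each other are too close to call; otherwise the more negative one is named as the lower; a reaction energy is, for both members, the difference between the separate, relaxed molecules of the two sides, left-hand side subtracted from right-hand side; what is compared throughout is the electronic reaction energy in the gas phase. At B3LYP-D3(BJ)/def2-SVP the methyl member shows a reaction energy of -28.2 kcal/mol, the acetyl member one of -27.3 kcal/mol; neither is named as the lower, since 0.9 kcal/mol is too close to call. For the reaction energy at B3LYP-D3(BJ)/def2-TZVP the calculation returns -20.8 kcal/mol for the methyl member and -19.5 kcal/mol for the acetyl member: a difference of 1.3 kcal/mol, and the methyl member lies lower. Subtracting the methyl member's reaction energy from the acetyl member's gives the energy of a formal exchange: the acetyl member's reaction forwards, the methyl member's backwards. Between B3LYP-D3(BJ)/def2-SVP and B3LYP-D3(BJ)/def2-TZVP the shifts in reaction energy are +7.4 kcal/mol for the methyl member, +7.8 kcal/mol for the acetyl member; with its sign, the difference is +0.9 kcal/mol before and +1.3 kcal/mol after the change, 0.4 kcal/mol apart. Within the class (542 counted pairs from 654 reactions), 0.6 kcal/mol is the median size of a difference's change, 7.4 kcal/mol that of a reaction energy's shift; in eight pairs out of ten the change is 1.2 kcal/mol or less; of 389 pairs with a lower member at B3LYP-D3(BJ)/def2-SVP, that member is still the lower at B3LYP-D3(BJ)/def2-TZVP in 358, the other one in none, and the call is too close in 31; this pair was itself counted for the class. For one more pair from the class, no correction is applied: the difference at B3LYP-D3(BJ)/def2-SVP is taken over at B3LYP-D3(BJ)/def2-TZVP, and eight times out of ten that misses by 1.2 kcal/mol or less; of the 389 ranked pairs the ranking survives in 358; a difference changes by 0.6 kcal/mol in the median, a reaction energy on its own shifts by 7.4 kcal/mol: at least twice as much; the counts compare one setting with the other and give no verdict on either level. Carried over unchanged, this pair's difference would be off by 0.4 kcal/mol, within the 1.2 kcal/mol allowed; no ranking can be given at B3LYP-D3(BJ)/def2-SVP; at B3LYP-D3(BJ)/def2-TZVP the methyl member is the lower.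

How often such an estimate holds was counted on some computed cases of the class; for further cases it may hold less often.

With the geometries unchanged, a better level, ωB97M-V/def2-TZVP, gives reaction energies of -31.8 kcal/mol for the methyl member and -32.2 kcal/mol for the acetyl member. By those values the two reaction energies are too close to rank.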